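`c1coc([C:1]2([N+:2](=[O:5])[O-:3])CCC[CH2:4]2)c1`

C1 carries two groups: a furan ring, bound through the ring carbon next to the furan oxygen, and a nitro group, bound through N2, which holds O3 and O5. C1 bears no hydrogen of its own. C4 stands next to C1 and carries H4. The saturated ring holds five carbon atoms.

Written out, the step is `c1coc([C:1]2([N+:2](=[O:5])[O-:3])CCC[CH2:4]2)c1>>[O:5]=[N:2][OH:3].c1coc([C:1]2=[CH:4]CCC2)c1`.

The step drawn here, read from left to right, is a five-centre loss of nitrous acid from a nitroalkane.

Reading across the arrow, H4-C4 breaks, C1-N2 breaks and H4-O3 forms, which makes one bond that forms and two that break. C4-C1 rises to a double bond, and the furan ring stays on C1. N2 leaves the ring with O3 and O5, and H4 ends up on O3.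

Bond orders are Wiberg bond orders in the IAO basis. Do the three bonds change together or one after the other? Along the path C1-N2 changes before H4-O3, and along the path C1-N2 changes before H4-C4. As for H4, along the path H4-C4 and H4-O3 change together. In the calculation, along the path the bonds change in one stage.

At which point of the path has each bond come to the middle of its change? C1-N2 has made half of its change by 43% of the stretch of the path in which the bonds change, H4-C4 has made half of its change by 85% of that stretch, and H4-O3 has made half of its change by 86% of that stretch.

The path now calls for energies. Unless something else is named, an energy here is an electronic energy at B3LYP-D3(BJ)/def2-SVP in the gas phase and a barrier is counted from the minimum at the reactant end of the path. The bonds to look at next are C1-N2 and the two that involve H4: the point at 26% of the stretch of the path in which the bonds change has an electronic energy at B3LYP-D3(BJ)/def2-SVP in the gas phase of 12.3 kcal/mol above the minimum at the reactant end of the path, with 2.07 Å for H4-O3 (bond order 0.03), 1.10 Å for H4-C4 (0.90), 1.99 Å for C1-N2 (0.50).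

Where does the transition state lie? The transition state lies at 85% of the stretch of the path in which the bonds change, and judged by how far the bond changes have come, the transition state is late.

How high does the path go at that point? The calculation gives a barrier that comes to 33.4 kcal/mol above the minimum at the reactant end of the path, in electronic energy at B3LYP-D3(BJ)/def2-SVP in the gas phase. Beside it stands a barrier that comes to 38.6 kcal/mol above the minimum at the reactant end of the path, in electronic energy at ωB97M-V/def2-TZVP//B3LYP-D3(BJ)/def2-SVP in the gas phase.

How does C1-N2 stand against H4-C4 and H4-O3 at the transition state? At the transition state, C1-N2 is further along than H4-O3, and at the transition state, C1-N2 is further along than H4-C4.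

The atoms to watch at this point are H4, held between C4 and O3, and N2 on C1: the point at 85% of the stretch of the path in which the bonds change has an electronic energy at B3LYP-D3(BJ)/def2-SVP in the gas phase of 33.4 kcal/mol above the minimum at the reactant end of the path, with 1.33 Å for H4-O3 (bond order 0.36), 1.30 Å for H4-C4 (0.48), 2.46 Å for C1-N2 (0.12). At 85% of that stretch the path is not yet at its end: the energy there lies 23.5 kcal/mol above the minimum at the product end of the path. For the step as a whole, the calculation arrives at a reaction energy that comes to 9.9 kcal/mol between the minima at the two ends of the path, in electronic energy at B3LYP-D3(BJ)/def2-SVP in the gas phase.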